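What can be read off the drawings alone? The forecaster had the structures of the two partners and the list of bonds that change. It had neither an energy nor a distance. The reaction as drawn is `CCO/N=C1\CCN(c2c(F)cc3c(=O)c([C:6](=O)[O-:8])cn(C4CC4)c3c2F)C[C@@]1(C)CNC.C=C[CH2:9][Br:7]>>C=C[CH2:9][O:8][C:6](=O)c1cn(C2CC2)c2c(F)c(N3CC/C(=N\OCC)[C@](C)(CNC)C3)c(F)cc2c1=O.[Br-:7]`. As drawn, from left to right, this step is a displacement of halide from an alkyl halide by a carboxylate. In the substrate O8 is a carboxylate oxygen on C6. In the allyl bromide C9 is the methylene carbon that carries Br7, next to the vinyl group. One bond forms, O8-C9, and one breaks, C9-Br7.

What would set the height of the barrier? The forecaster reasoned that a carboxylate with nothing around it would be a much stronger nucleophile. It assumed that the two partners would be bound to each other by electrostatic attraction. It argued that part of this binding would be lost at the transition state, so a real barrier should remain. The forecaster judged that charge shared over two oxygens and softened by the fluorinated ring would make a moderate nucleophile. It expected the pi system of the vinyl group to overlap at C9 and lower the barrier. Bromide should be a good leaving group. The forecaster thought that the remote secondary amine might bind the carboxylate and raise the barrier slightly.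

And the two lengths? The forecaster reasoned that the step should release energy because the ester would form and the charge would move onto a large, polarisable ion. It expected a transition state somewhat early but fairly balanced. C9-Br7 should be stretched there, and O8-C9 should be well above its final length.

How high is the barrier, then? No DFT was run here: OrbMol v2 is a neural network potential fitted to ωB97M-V/def2-TZVPD data; only one starting conformer was followed. Here the level is OrbMol v2 in the gas phase, energies are told in electronic energy and a barrier is measured from the complex of the two partners, save where something else is named. For this step the calculation gives a barrier of 13.3 kcal/mol. The blind forecast of 12.0 kcal/mol for the barrier lies 1.3 kcal/mol under the calculated value and counts as a hit.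

What does the geometry around C9 look like? The three atoms O8, C9 and Br7 show an angle O8-C9-Br7 of 167° at the transition state. How much bond is present in the two contacts there? The charges are GFN2-xTB charges and the bond orders are of Wiberg's kind from GFN2-xTB, on the potential's geometries. The computed values are an O8-C9 bond order of 0.27 at the transition state and a C9-Br7 bond order of 0.50. O8 is also bonded to C6, and for that bond the calculation has a C6-O8 bond order of 1.44.

Which distances remain to be asked about? For the bond that forms, two numbers frame the question: the optimised structures have O8-C9 measuring 1.45 Å at the product end of the path and O8-C9 measuring 2.09 Å at the transition state. The forecast of 2.05 Å for O8-C9 is 0.04 Å shorter than the calculated value and counts as a hit. The bond that breaks needs its own pair, and the computed values are C9-Br7 measuring 1.99 Å at the reactant end of the path and C9-Br7 measuring 2.44 Å at the transition state. The forecast of 2.32 Å for C9-Br7 is 0.12 Å shorter than the calculated value and counts as a hit.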